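I start with what is drawn. One partner is `C[N-:4][N+:1]#[C:7]C(F)(F)F`. Its reacting atoms are N4, N1 and C7, in a row. N4 carries a methyl group and the formal negative charge. N1 carries the formal positive charge. C7 is triply bonded to N1 and holds the trifluoromethyl group.

The other partner is `CS[C:2]#[C:6]C`. It is an alkyne. C2 bears the methylthio group. C6 bears a methyl group.

Now the product, `CS[c:2]1[n:4](C)[n:1][c:7](C(F)(F)F)[c:6]1C`. It holds a ring of five atoms. I trace it round: C2, N4, N1, C7, C6, and back to C2. The methylthio carbon ends up next to the methylated nitrogen. The methyl carbon ends up next to the carbon with the trifluoromethyl group.

Which bonds must change? Two bonds form. C7-C6 forms, carbon to carbon. N4-C2 forms, nitrogen to carbon. The drawn triple bonds go too: C7-N1 and C6-C2 are both written as ring bonds in the product. The reacting atoms form a ring of five atoms at the transition state.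

My questions are these. Is there a stop on the way? Where on the path does the transition state lie? How far have the two new bonds come there? How high is the climb?

I fix my terms: by bond order is meant the Wiberg bond order in the IAO basis, by charge the IAO charge. For the energies, the level is B3LYP-D3(BJ)/def2-SVP in the gas phase and the energies are given in electronic energy, unless something else is named; a barrier is counted from the complex of the two partners.

The stop comes up as the opening question, and in the calculation the path runs in one stage. I note that and move on.

Next, the top of the path. I look at the two gaps that have to close, from C7 to C6 and from N4 to C2. The computed path has it that 19% into the stretch of the path in which the bonds change, the electronic energy at B3LYP-D3(BJ)/def2-SVP in the gas phase stands at 12.0 kcal/mol above the complex of the two partners; C7-C6 is 2.32 Å long (bond order 0.22), N4-C2 is 2.54 Å long (0.16). That point is the summit: the transition state lies at 19% of the stretch of the path in which the bonds change. On its position, judged by how far the bond changes have come, the transition state is early. On the two new bonds, C7-C6 and N4-C2 are about equally far along at the transition state.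

Now the height. The climb comes out as a 12.0 kcal/mol barrier in electronic energy above the complex of the two partners at B3LYP-D3(BJ)/def2-SVP in the gas phase. On the same geometry, the second level finds a 15.2 kcal/mol barrier in electronic energy above the complex of the two partners at ωB97M-V/def2-TZVP//B3LYP-D3(BJ)/def2-SVP in the gas phase.

Where does each new bond reach its midpoint? For the carbon-carbon bond, C7-C6 is half changed at 46% of the stretch of the path in which the bonds change. For the nitrogen-carbon bond, N4-C2 is half changed at 57% of that stretch.

One more look, on the product side of the summit. I watch the same two distances and the energy beside them. There, 74% into the stretch of the path in which the bonds change, the electronic energy at B3LYP-D3(BJ)/def2-SVP in the gas phase stands at 44.4 kcal/mol below the complex of the two partners; C7-C6 is 1.61 Å long (bond order 1.03), N4-C2 is 1.84 Å long (0.82).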